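Let us put the reaction on the board as drawn: `CC(C)(C)[CH:9]=[CH2:6].C[C:7](=[O:4])[O:8][OH:5]>>CC(C)(C)[C@@H:9]1[CH2:6][O:5]1.C[C:7]([OH:4])=[O:8]`. Of the atoms in the peracid's peroxy group and its carbonyl group, whose charge shifts furthest toward negative on the way to the transition state?

We have an alkene with a tert-butyl group on its double bond, and peracetic acid. As drawn, the products are an epoxide and acetic acid. C6-O5, C9-O5 and H5-O4 form; O5-H5 and O5-O8 break.

For the places we look at, each end of the path is one complex in which the molecules lie side by side.

In e, and in the order reactant end of the path, transition state, product end, the named atoms bear these IAO charges, at B3LYP-D3(BJ)/def2-SVP: C6 -0.31, -0.19, -0.07; C9 -0.11, -0.02, 0.08; O5 -0.33, -0.36, -0.39; H5 0.35, 0.34, 0.34; O8 -0.16, -0.34, -0.46; C7 0.52, 0.52, 0.53; O4 -0.46, -0.53, -0.50.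

In the calculation, the largest shift toward negative charge among the named atoms on the way to the transition state is O8's: 0.18 e. O8 is the peroxy oxygen bonded to the acyl carbon C7, and in the drawn acetic acid it is the carbonyl oxygen. On the alkene side, among the named atoms C6 has become more positive by 0.12 e on the way to the transition state, more than any other. C6 is the terminal methylene carbon of the double bond, the neighbour of the carbon that bears the tert-butyl group.

Bond by bond, the Wiberg order (IAO basis, at B3LYP-D3(BJ)/def2-SVP) at the reactant end of the path, the transition state, the product end: C6-O5 0.01, 0.35, 0.93; C9-O5 0.01, 0.27, 0.91; H5-O4 0.05, 0.15, 0.74; O5-H5 0.77, 0.71, 0.11; O5-O8 0.97, 0.50, 0.00; O8-C7 1.10, 1.34, 1.79; C6-C9 1.94, 1.52, 1.00; C7-O4 1.74, 1.56, 1.10.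

O5-O8 is the peroxide bond of the peracid, and O5-H5 joins the same outer oxygen to its hydrogen; at the transition state O5-O8, which breaks, has gone through 48% of its change in bond order, the most among the bonds that form or break, and O5-H5, which breaks, through 9%, the least.

Over the bonds that form or break (C6-O5, C9-O5, H5-O4, O5-H5 and O5-O8), and not over those that only change their order, the synchronicity at the transition state comes to 0.71; at 1 all of them would have gone through the same share of their change in bond order.

Reactant end of the path, transition state, product end: in that order, the sum of the Wiberg orders of the changing bonds that end at one atom: O8 (O5-O8 and O8-C7): 2.07, 1.84, 1.79, the transition state's neither the lowest nor the highest of the three by as much as 0.10; C6 (C6-O5 and C6-C9): 1.95, 1.87, 1.93, all three within 0.10 of each other.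

For the oxygen transfer from the peracid to the double bond we find a barrier in electronic energy above the separated molecules at ωB97M-V/def2-TZVP//B3LYP-D3(BJ)/def2-SVP in the gas phase that comes to 22.8 kcal/mol.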